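The forecaster had the drawn reaction, the bonds that change, the level and the medium, and it had none of the computed numbers. The reaction as drawn is `COC(=O)[C:8]([C:2](C)=[CH2:7])=[CH2:3].FC[CH:5]=[O:9]>>COC(=O)[C:8]1=[C:2](C)[CH2:7][C@H:5](CF)[O:9][CH2:3]1`. The step drawn here, read from left to right, is a hetero-Diels-Alder reaction of a diene with a heterodienophile. Partner A is `[CH2:7]=[C:2](C)[C:8](=[CH2:3])C(=O)OC`, which bears C2, C3, C7 and C8, and partner B is `[O:9]=[CH:5]CF`, which bears C5 and O9. Two bonds form, C7-C5 and C3-O9, and a six-membered ring closes; the ring of the product holds C8, C2, C7, C5, O9 and C3. C2-C8 rises to a double bond, C7-C2 drops to a single bond, C8-C3 drops to a single bond and C5-O9 drops to a single bond. The ester group stands on C8, the methyl group on C2 and the fluoromethyl group on C5.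

The forecaster reasoned that the ester group on C8 would withdraw electron density from C3, and that the methyl group on C2 would donate into C7. The carbonyl carbon C5 should be the electrophilic end of the aldehyde, and the fluoromethyl group should make it more electrophilic still. The forecaster expected C7 to reach toward C5 with the carbon-carbon bond ahead, while O9 should lag in its bond to C3. It expected the carbon-oxygen distance at the transition state to be noticeably longer than the carbon-carbon distance. The forecaster reasoned that an aldehyde adding to a diene without a Lewis acid would be a demanding cycloaddition. It reasoned that the ester group would make the diene a poorer electron donor, and that the fluoromethyl group would only partly compensate by lowering the acceptor level of the carbonyl. The forecaster judged that the averaged bond formation would sit near the middle of the path, and that the transition state would be central.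

The calculation starts from the same structures. The path has a single stage. The saddle point carries a single imaginary frequency of 483i cm-1. Its reacting atoms form a ring of six atoms, and its shape is endo. The optimised structure has C7-C5 at 2.08 Å at the transition state, on the way to C7-C5 at 1.53 Å at the product end of the path. The blind forecast of 2.08 Å for C7-C5 at the transition state was exactly right, which counts as a hit. The carbon-oxygen contact comes in with C3-O9 at 2.04 Å, on the way to C3-O9 at 1.42 Å at the product end of the path. The blind forecast of 2.30 Å for C3-O9 at the transition state was 0.26 Å too long. Both contacts stretch in the imaginary mode. C7-C5 makes up 57% of the stretching of the two forming bonds in the imaginary mode, and C3-O9 makes up 43% of the stretching of the two forming bonds in the imaginary mode.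

How far the bonding has moved is the next question. Bond orders are Wiberg bond orders in the IAO basis and charges are IAO charges, at B3LYP-D3(BJ)/def2-SVP. Within partner A the saddle point has a bond order of 1.28 for C2-C8 at the transition state, a bond order of 1.43 for C7-C2 and a bond order of 1.46 for C8-C3. The carbonyl of partner B has a bond order of 1.46 for C5-O9. The bond order of C7-C5 at the transition state, 0.42, is larger than that of C3-O9, 0.34. C7-C5 has made 42% of its change in bond order at the transition state, and C3-O9 has made 35% of its change in bond order. On average the two forming bonds stand at 39% of their change in bond order. The blind forecast that the transition state would be central does not hold: this is an early transition state.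

Charge moves between the partners on the way up. Partner A has given up 0.18 e of charge at the transition state, and partner B has taken up 0.18 e of charge at the transition state.

Energies come next. Unless something else is named, barriers are counted from the separated molecules and given in electronic energy, in the gas phase, at ωB97M-V/def2-TZVP//B3LYP-D3(BJ)/def2-SVP. The separate partners have these frontier orbitals: partner A has the HOMO of partner A at -6.8 eV at B3LYP-D3(BJ)/def2-SVP and the LUMO of partner A at -1.5 eV at B3LYP-D3(BJ)/def2-SVP, and partner B has the HOMO of partner B at -7.5 eV at B3LYP-D3(BJ)/def2-SVP and the LUMO of partner B at -1.3 eV at B3LYP-D3(BJ)/def2-SVP. The gap from the HOMO of partner B to the LUMO of partner A at B3LYP-D3(BJ)/def2-SVP, 6.0 eV, is larger than the gap from the HOMO of partner A to the LUMO of partner B at B3LYP-D3(BJ)/def2-SVP, 5.4 eV. Reshaping the two molecules carries its own cost. The electronic distortion energy of partner A at B3LYP-D3(BJ)/def2-SVP in the gas phase, 21.5 kcal/mol, is larger than that of partner B, 11.4 kcal/mol. Against this cost stands an electronic interaction energy of -22.9 kcal/mol between the two distorted partners at the transition state at B3LYP-D3(BJ)/def2-SVP in the gas phase. The two sides of the drawn reaction are separated by a reaction energy of -34.5 kcal/mol at ωB97M-V/def2-TZVP//B3LYP-D3(BJ)/def2-SVP in the gas phase, in electronic energy, between the separate, relaxed molecules of the two sides. A continuum medium can then be added. Going from the gas phase to a conductor-like polarizable continuum model of toluene at B3LYP-D3(BJ)/def2-SVP, in electronic energy, moves the barrier, counted from the separated molecules, by 0.8 kcal/mol: the two values count as about the same. Going from the gas phase to a conductor-like polarizable continuum model of acetonitrile at B3LYP-D3(BJ)/def2-SVP, in electronic energy, raises the barrier, counted from the separated molecules, by 1.5 kcal/mol. The remaining question is the height of the climb itself. With the saddle point and the minima on both sides kept as optimised at B3LYP-D3(BJ)/def2-SVP, the barrier in electronic energy above the separated molecules in the gas phase comes to 10.1 kcal/mol at B3LYP-D3(BJ)/def2-SVP, 18.4 kcal/mol at B3LYP/6-31G(d), 12.3 kcal/mol at PBE0-D3(BJ)/def2-TZVP, 18.4 kcal/mol at ωB97X-D/def2-TZVP and 16.7 kcal/mol at ωB97M-V/def2-TZVP. The blind forecast of 26.0 kcal/mol for the barrier in electronic energy above the separated molecules at ωB97M-V/def2-TZVP//B3LYP-D3(BJ)/def2-SVP in the gas phase was 9.3 kcal/mol too high.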